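Which bonds have to be made and broken to get across `Clc1ccc([C@H:6]2[CH:11]=[CH:4][CH2:3][CH:7]=[CH:10]2)cc1>>Clc1ccc(-[c:6]2[cH:11][cH:4][cH:3][cH:7][cH:10]2)cc1.[H][H]`?

The step drawn here, read from left to right, is a loss of dihydrogen from a cyclohexa-1,4-diene to an arene.

One bond forms, H6-H3, and two break, H6-C6 and C3-H3. The reactant holds a six-membered carbocycle with two saturated ring carbons, C6 and C3, and two ring atoms lie between them along either path round the ring. On one path, C11 and C4 share a double bond; on the other, C10 and C7 do. C6 bears H6 and a para-chlorophenyl group, and C3 bears H3 and one further hydrogen. In the chlorine-bearing product, two benzene rings are linked by a single bond from C6 to the chlorophenyl ring. There C6 carries no hydrogen and C3 carries one. The ring bonds C6-C11, C6-C10, C4-C3 and C3-C7, drawn single in the reactant, gain double-bond character. C11-C4 and C7-C10, drawn double in the reactant, become aromatic bonds of the new benzene ring. The other product is dihydrogen, made of H3 and H6 alone.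

All barriers rest on electronic energies from B3LYP-D3(BJ)/def2-SVP; as its zero a barrier has the reactant at its lowest located minimum; no structure was relaxed in a solvent model: each such model acts on the gas-phase geometries as they are.

This step has a barrier of 44.9 kcal/mol in a conductor-like polarizable continuum model of acetonitrile and one of 45.1 kcal/mol in the SMD (solvation model based on density) continuum model of acetonitrile, a shift of +0.2 kcal/mol with the change of model.

Taking the 117 counted steps of the class together, the same change of model shifts the barrier by +0.3 kcal/mol in the median, and by +0.2 kcal/mol to +0.3 kcal/mol in eight of ten; this step belongs to those counted and lies at the lower edge of that span.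

With a further step of the class in view, to get the barrier in the SMD model of acetonitrile, add 0.3 kcal/mol to the one in the conductor-like model of acetonitrile; the margin on that is 0.1 kcal/mol, the farthest that the span runs from its median; the margin tells how well the one model's barrier can stand in for the other's, nothing on either model's accuracy.

Carried out on this step, the rule gives 44.9 kcal/mol plus 0.3 kcal/mol, that is 45.2 kcal/mol, while the SMD model of acetonitrile gives 45.1 kcal/mol; the gap, 0.1 kcal/mol, lies inside the margin; the barrier in the conductor-like model of acetonitrile, left as it is, lies 0.2 kcal/mol from the value computed in the SMD model of acetonitrile.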